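`CC(C)[C:8]1=[C:3](C(F)(F)F)[CH2:4][N:7]=[N:2][CH2:5]1>>CC(C)[C:8]([C:3](C(F)(F)F)=[CH2:4])=[CH2:5].[N:7]#[N:2]`

`FC(F)(F)O[C:8]1=[C:3](C(F)(F)F)[CH2:4][N:7]=[N:2][CH2:5]1>>FC(F)(F)O[C:8]([C:3](C(F)(F)F)=[CH2:4])=[CH2:5].[N:7]#[N:2]`

The two reactions drawn here belong to one class: read from left to right, each is a retro-Diels-Alder loss of dinitrogen from a 3,6-dihydropyridazine to a diene.

The two structures differ at a single position: C8 carries an isopropyl group in the isopropyl member and a trifluoromethoxy group, bound through its oxygen atom, in the trifluoromethoxy member. Each reactant is a six-membered ring of four carbon atoms and two neighbouring nitrogen atoms, and the two nitrogen atoms are joined by a double bond. Around the ring, N2 is bonded to the methylene carbon C5, C5 to C8, C8 by a double bond to C3, C3 to the methylene carbon C4, and C4 to N7. C3 bears a trifluoromethyl group in both members. In both reactions two bonds break, C4-N7 and C5-N2. No atom pair without a bond in the reactant acquires one in the products. As drawn, N2-N7 rises to a triple bond, C4-C3 rises to a double bond, C8-C5 rises to a double bond, and C3-C8 drops to a single bond. The varied group therefore stands on an atom of the reacting ring: C8 keeps its neighbours, exchanges its double bond to C3 for one to C5, and is next to C5, which loses its bond to N2. The products are dinitrogen, from N2 and N7, and an open-chain diene running from C4 through C3 and C8 to C5, with the trifluoromethyl group on C3 and the varied group on C8.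

At 1.0 kcal/mol or less a gap counts as too close to call; the energies in both media rest on the geometries optimised in the gas phase; the two barriers have the same kind of zero: the reactant at its lowest located minimum; the numbers compared are electronic energies at B3LYP-D3(BJ)/def2-SVP.

The isopropyl member's barrier stands at 10.7 kcal/mol and the trifluoromethoxy member's at 9.0 kcal/mol in the gas phase: the two lie 1.7 kcal/mol apart, and the trifluoromethoxy member has the lower barrier.

The isopropyl member comes to a barrier of 12.9 kcal/mol in a conductor-like polarizable continuum model of acetonitrile, the trifluoromethoxy member to one of 10.2 kcal/mol; between the two lies a gap of 2.7 kcal/mol, the trifluoromethoxy member being the lower.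

With the change of medium the isopropyl member's barrier moves by +2.2 kcal/mol and the trifluoromethoxy member's by +1.2 kcal/mol: the gap (the trifluoromethoxy member's barrier less the isopropyl member's) goes from -1.7 kcal/mol to -2.7 kcal/mol and so moves by 1.0 kcal/mol.

Among 315 counted pairs that 253 reactions of the class form, 1.9 kcal/mol is the median size of a barrier's move and 0.4 kcal/mol that of a gap's; eight of ten gaps move by 0.8 kcal/mol or less; among the 144 pairs with a called gap in the gas phase the order is the same in the conductor-like model of acetonitrile for 124, the other way round for 1 and too close to call for 19; this pair is one of those counted.

When a further pair of the class is taken up, the gap in the gas phase stands for the gap in the conductor-like model of acetonitrile, give or take 0.8 kcal/mol in eight cases of ten; a single barrier is another matter: its median move, 1.9 kcal/mol, is at least twice the gap's, 0.4 kcal/mol; what is counted is what the change of medium does to a pair's gap, not the error of the continuum model.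

The gap of this pair moves by 1.0 kcal/mol, which lies beyond the 0.8 kcal/mol that covers eight cases of ten; and the order stands: the lower barrier is the trifluoromethoxy member's in the gas phase and in the conductor-like model of acetonitrile.

How often such an estimate holds was counted on some computed cases of the class; for further cases it may hold less often.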